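Here is one starting structure with two ways of coming apart: `CN(C)C(=O)[CH2:1][C:11](C)([CH3:2])[N+:6](=[O:5])[O-:3]`. Read it with me from left to right: a dimethylamide group, a methylene, and then a carbon that carries two methyl groups and a nitro group. That carbon is C11, and the nitrogen of the nitro group is N6. Suppose the nitro group leaves C11 and takes a hydrogen along: which hydrogen can it take? You have two kinds on the carbons next to C11.

Take a methyl hydrogen and you have this reaction: `CN(C)C(=O)C[C:11](C)([CH3:2])[N+:6](=[O:5])[O-:3]>>CN(C)C(=O)C[C:11](C)=[CH2:2].[N:6](=[O:5])[OH:3]`. Here H2-C2 breaks, H2-O3 forms and C11-N6 breaks. The fragment that leaves is `O=NO`, and C2-C11 rises to a double bond in `C=C(C)CC(=O)N(C)C`.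

Take a methylene hydrogen and the reaction becomes `CN(C)C(=O)[CH2:1][C:11](C)(C)[N+:6](=[O:5])[O-:3]>>CN(C)C(=O)[CH:1]=[C:11](C)C.[N:6](=[O:5])[OH:3]`. Now H1-C1 breaks, H1-O3 forms and C11-N6 breaks once again. The same fragment leaves, and C1-C11 rises to a double bond in `CC(C)=CC(=O)N(C)C`, next to the carbonyl group.

So on each path one bond forms and two break, and the hydrogen ends up on O3 each time. What differs is the hydrogen and the carbon that gives it up.

You need a yardstick for what comes next: by bond order is meant the Wiberg bond order in the IAO basis, by charge the IAO charge, at B3LYP-D3(BJ)/def2-SVP. Now three questions are open. How far has each bond come at each transition state? Which path has the lower barrier? And where do the two transition states part?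

Begin with the methyl hydrogen path. What is the hydrogen doing at the saddle point? H2-C2 has covered 56% of the way to its product bond order at the transition state of the methyl hydrogen path, and H2-O3 has covered 49% of the way to its product bond order. The calculation has H2 with a charge of 0.28 e and C2 with a charge of -0.44 e. And the bond to the nitro group? C11-N6 is further along than H2-O3 at the transition state of the methyl hydrogen path, and at the transition state of the methyl hydrogen path, C11-N6 is further along than H2-C2.

Now put the same question to the methylene hydrogen path. H1-C1 has covered 60% of the way to its product bond order at the transition state of the methylene hydrogen path, and H1-O3 has covered 55% of the way to its product bond order. On this path the optimised structure has H1 with a charge of 0.28 e and C1 with a charge of -0.36 e. Where do the two saddle points stand along their paths? The transition state is late in both paths.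

Time for the energies, and here is what they are: unless something else is named, an energy here is an electronic energy at ωB97M-V/def2-TZVP on geometries from B3LYP-D3(BJ)/def2-SVP in the gas phase and a barrier is counted from the reactant at its lowest located minimum. How high are the two barriers? In the calculation, from the methyl hydrogen path to the methylene hydrogen path the barrier in electronic energy above the reactant at its lowest located minimum at ωB97M-V/def2-TZVP//B3LYP-D3(BJ)/def2-SVP in the gas phase goes down by 1.7 kcal/mol, from 45.3 kcal/mol to 43.6 kcal/mol. On those figures, the methylene hydrogen path is favoured over the methyl hydrogen path, of the paths computed. What about the two ends of the reaction? The reaction energy in electronic energy between the separate, relaxed molecules of the two sides at ωB97M-V/def2-TZVP//B3LYP-D3(BJ)/def2-SVP in the gas phase on the methylene hydrogen path, 21.4 kcal/mol, is lower than that on the methyl hydrogen path, 22.9 kcal/mol. Take one more look at the barriers: the barrier in electronic energy above the reactant at its lowest located minimum at B3LYP-D3(BJ)/def2-SVP in the gas phase on the methyl hydrogen path, 41.9 kcal/mol, is higher than that on the methylene hydrogen path, 40.4 kcal/mol.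

Now set the two transition states side by side and ask where they part. Start with C11 and O3: the two paths are about the same in the charge on C11 and the charge on O3, all at the transition state. Next comes the breaking C11-N6 bond. How far has it come on each path? The share of its change in bond order that C11-N6 has made at the transition state of the methyl hydrogen path, 80%, is larger than that at the transition state of the methylene hydrogen path, 72%. That bond ends on N6, the atom with the formal positive charge in the drawing. What charge does N6 carry at each transition state? The charge on N6 at the transition state of the methyl hydrogen path, 0.25 e, is more negative than that at the transition state of the methylene hydrogen path, 0.29 e. Does the barrier go along with the charge on N6 at the transition state?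

In this pair the lower barrier in electronic energy above the reactant at its lowest located minimum at ωB97M-V/def2-TZVP//B3LYP-D3(BJ)/def2-SVP in the gas phase goes with the more positive charge on N6 at the transition state.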